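`C/[C:6]([CH:7]=[C:3](N)N)=[C:2](/C)N`

Bonds to make and break, at C2, C3, C6 and C7: `C/[C:6]([CH:7]=[C:3](N)N)=[C:2](/C)N>>C[C:6]1=[CH:7][C:3](N)(N)[C:2]1(C)N`. The steps classed with this one are steps that start from one molecule, taken from a public data set and computed anew; they share one pattern of bonds with it: a carbon-carbon bond forms, a carbon-carbon single bond becomes a double bond and two carbon-carbon double bonds become single bonds. In the steps of one class the same bonds change and the same ones share an atom; the members have at most 10 non-hydrogen atoms.

The reactant is one open-chain molecule, a diene on the carbon run C2, C6, C7, C3, with double bonds at C2-C6 and C3-C7 joined through the single bond C6-C7. C3 is one end of that run and carries two amino groups. C2 is the other end and carries one methyl group and one amino group. Inside the run, C6 carries a methyl group and C7 a hydrogen. The two methyl groups are drawn trans across C2-C6. C3-C2 forms, and it joins the two ends of the diene. C3-C7 drops to a single bond. C2-C6 drops to a single bond. C6-C7 rises to a double bond. At the saddle point the reacting atoms form a ring of four atoms. The product is a cyclobutene, its new four-membered carbon ring made of C2, C3, C7 and C6. C2 now has four non-hydrogen neighbours: C3, C6, its methyl group and its amino group. C3 has four as well: C2, C7 and its two amino groups.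

Geometries from B3LYP-D3(BJ)/def2-SVP; on them electronic energies in the gas phase, barriers from the minimum at the reactant end of the path. This step's barrier is 40.7 kcal/mol at B3LYP-D3(BJ)/def2-SVP and 41.7 kcal/mol at ωB97M-V/def2-TZVP: it moves by +1.0 kcal/mol. Its class, 388 steps computed alike, has a median of +1.2 kcal/mol for that change, with eight of ten from -0.1 kcal/mol to +2.5 kcal/mol: this step lies inside that span. The class's median move, +1.2 kcal/mol, is smaller than the allowance, so it is the allowance that counts; for a next step computed alike expect the barrier at ωB97M-V/def2-TZVP within 1.3 kcal/mol of its barrier at B3LYP-D3(BJ)/def2-SVP plus the class's median: in the class itself that held for eight of ten or more of the steps. With nothing added this step's barrier at B3LYP-D3(BJ)/def2-SVP lies 1.0 kcal/mol from the one at ωB97M-V/def2-TZVP; the class's median brings it to 41.9 kcal/mol, which is 0.2 kcal/mol off: within the allowance. This step belongs to the 388 steps counted.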